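The forecaster pictured a methyl group handed from one heteroatom to another inside a small ring. Before going on with that reasoning, the structures. The reactants are `CON` and `CC(C)=N`, and the single product is `CNC(C)(C)ON`; with labels the reaction is `N[O:4][CH3:7].C[C:9](C)=[NH:6]>>C[C:9](C)([NH:6][CH3:7])[O:4]N`. Reading the drawings side by side: C7-O4 breaks, C7-N6 forms, O4-C9 forms, and C9-N6 drops to a single bond. The four reacting atoms C7, O4, C9 and N6 make a ring of four at the transition state.

Now the forecast, retold for my own use. The forecaster reasoned that a methyl carbon moving between two heteroatoms would want them roughly opposite one another. It reasoned that a four-membered ring would force a tight angle at that carbon, and that the carbon would then be poorly bonded to both neighbours at once. The forecaster judged the bond from oxygen to the imine carbon to be the easier part of the change. In the forecaster's view the amino group on the oxygen would help it let go of the methyl group, but it thought that this help could not repair the angle. A costly step was therefore expected. The forecaster assumed that the bonds traded would roughly balance, so it expected the product to be close in energy to the reactants. From that balance it inferred that the transition state should be central. Both forming bonds were expected to be long there, and the forecaster thought that the oxygen to imine carbon distance should be the shorter of the two.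

Next, the geometry. The calculation gives a saddle point with C7-N6 at 2.15 Å and O4-C9 at 1.96 Å and C7-O4 at 2.11 Å at the transition state. A note on definitions before I use them: charges are IAO charges and bond orders are Wiberg bond orders in the IAO basis, at B3LYP-D3(BJ)/def2-SVP on the data set's geometries. The calculation gives C7-N6 with a bond order of 0.44 at the transition state and O4-C9 with a bond order of 0.34. The breaking bond appears as C7-O4 with a bond order of 0.42, and the former double bond as C9-N6 with a bond order of 1.50. On how far the ring bonds have changed: on average the three forming and breaking bonds stand at 46% of their change in bond order. On the two forming bonds: at the transition state, C7-N6 and O4-C9 are about equally far along. The charges the calculation gives are C7 with a charge of -0.25 e at the transition state and N6 with a charge of -0.45 e.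

Now the energies, and the convention comes with them: unless something else is named, an energy here is an electronic energy at B3LYP-D3/TZVP in the gas phase, and a barrier is counted from the separate reactants, each as the data set optimised it on its own. The saddle point and the energies, at B3LYP-D3/TZVP, come from the RGD1 data set, which assigned the saddle point to this reaction with a trained classifier and reports no path followed from it at a DFT level; ours, on the data set's geometries, are the bond orders and charges, at B3LYP-D3(BJ)/def2-SVP. For the forward direction the calculation gives a barrier in electronic energy at B3LYP-D3/TZVP in the gas phase (above the separate reactants, each as the data set optimised it on its own) that comes to 62.7 kcal/mol. Between the two sides the calculation gives a -19.3 kcal/mol reaction energy in electronic energy at B3LYP-D3/TZVP in the gas phase (between the molecules of the two sides, each as the data set optimised it on its own). At this level the product lies lower in energy, relative to the separate reactants, than the forecaster expected. For the way back the calculation gives a reverse barrier of 81.9 kcal/mol in electronic energy at B3LYP-D3/TZVP in the gas phase (above the product as the data set optimised it on its own).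

Item by item, then. On the barrier: the blind forecast of 46.0 kcal/mol for the barrier in electronic energy at B3LYP-D3/TZVP in the gas phase (above the separate reactants, each as the data set optimised it on its own) was 16.7 kcal/mol too low. On the position of the transition state: the blind forecast that the transition state would be central holds: this is a central transition state. On the methyl to nitrogen distance: the blind forecast of 2.05 Å for C7-N6 at the transition state was 0.10 Å too short, which counts as a hit. On the oxygen to imine carbon distance: the forecast of 1.90 Å for O4-C9 was 0.06 Å too short, which counts as a hit. A second calculation, at the more reliable ωB97M-V/def2-TZVP//B3LYP-D3(BJ)/def2-SVP and with each molecule at its lowest located minimum, gives this step a forward barrier of 73.2 kcal/mol.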